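Let us begin with what the forecaster had in front of it: the structures, the bonds that change, the level and the medium. What it lacked was any number from the calculation. We write the step on the board as it stands: `CO[c:4]1o[cH:9][cH:7][cH:1]1.CCOC[CH:2]=[O:5]>>CCOC[C@@H:2]1[C@:4]2(OC)O[C@@H:9]([CH:7]=[CH:1]2)[O:5]1`. As drawn, from left to right, this step is a hetero-Diels-Alder reaction of a diene with a heterodienophile. Partner A is `CO[c:4]1[cH:1][cH:7][cH:9]o1`, which bears C1, C4, C7 and C9, and partner B is `CCOC[CH:2]=[O:5]`, which bears C2 and O5.

We read the drawing slowly. C4 carries the methoxy group and is bonded to the ring oxygen and to C1. C9 is the other ring carbon on that oxygen, and it is bonded to C7. C2 and O5 are the carbon and the oxygen of the aldehyde group, and C2 also carries the ethoxymethyl group. Two bonds form, C4-C2 and C9-O5. In the drawn product C1-C7 rises to a double bond, C4-C1 and C7-C9 each drop to a single bond, and C2-O5 drops to a single bond.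

Now we follow the forecaster's thinking. The forecaster reasoned that the methoxy group on C4 would push electron density into the ring. The forecaster expected C4-C2 to run ahead of C9-O5 because the new acetal centre at C4 would carry two oxygens. It expected C4-C2 to be fairly well developed at the transition state, and it expected C9-O5 to be still long. It concluded that a leading bond and a trailing bond should average out to a central position on the path. The forecaster thought that giving up the stabilisation of the ring would raise the cost, and it thought that the methoxy group and the polar aldehyde would lower that cost.

Now we turn to the saddle point itself. The calculation locates it with a single imaginary frequency of 566i cm-1, and the path has a single stage.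

Take the new carbon-carbon bond. On the board we write C4-C2 at 1.59 Å at the product end of the path, and the optimised saddle point has C4-C2 at 1.93 Å at the transition state. The forecast of 2.05 Å for C4-C2 proved 0.12 Å too long, which counts as a hit.

Then we take the new carbon-oxygen bond. We write C9-O5 at 1.45 Å at the product end of the path, and the same saddle point has C9-O5 at 1.95 Å at the transition state. On the oxygen side, the forecast of 2.50 Å for C9-O5 proved 0.55 Å too long.

Lengths give us one view, and bond orders give us another. The bond orders are of Wiberg's kind, in the IAO basis, at B3LYP-D3(BJ)/def2-SVP. At the saddle point we read C4-C2 with a bond order of 0.53 at the transition state and C9-O5 with a bond order of 0.41. Around the ring we find C1-C7 with a bond order of 1.61, C4-C1 with a bond order of 1.15 and C7-C9 with a bond order of 1.23. The aldehyde bond shows C2-O5 with a bond order of 1.33.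

How far have the new bonds come? C4-C2 has made 59% of its change in bond order, and C9-O5 has made 45% of its change in bond order. On average the two forming bonds stand at 52% of their change in bond order, with a synchronicity of 0.87 at the transition state. The blind forecast that the transition state would be central holds: the transition state is central.

Now we can ask what the climb costs. Energies are given in electronic energy at ωB97M-V/def2-TZVP//B3LYP-D3(BJ)/def2-SVP in the gas phase and a barrier is counted from the separated molecules, unless something else is named. We start from the separate partners and their frontier orbitals. We set the HOMO of partner A at -5.6 eV at B3LYP-D3(BJ)/def2-SVP beside the LUMO of partner B at -0.9 eV at B3LYP-D3(BJ)/def2-SVP, and then the HOMO of partner B at -7.1 eV at B3LYP-D3(BJ)/def2-SVP beside the LUMO of partner A at 0.7 eV at B3LYP-D3(BJ)/def2-SVP. The gap from the HOMO of partner B to the LUMO of partner A at B3LYP-D3(BJ)/def2-SVP, 7.8 eV, is larger than the gap from the HOMO of partner A to the LUMO of partner B at B3LYP-D3(BJ)/def2-SVP, 4.7 eV.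

Next we split the climb into the price of reshaping each partner and what the reshaped partners give back to each other. The 31.6 kcal/mol of electronic energy to distort partner A, the 20.5 kcal/mol of electronic energy to distort partner B and the electronic interaction energy of -29.8 kcal/mol between them add up to the barrier of 22.3 kcal/mol in electronic energy above the separated molecules at B3LYP-D3(BJ)/def2-SVP in the gas phase. We try a change of medium on the board as well. At B3LYP-D3(BJ)/def2-SVP, in electronic energy, the SMD (solvation model based on density) continuum model of acetonitrile in place of the gas phase moves the barrier, counted from the separated molecules, by 0.8 kcal/mol: the two values count as about the same.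

For the step as a whole the calculation gives a reaction energy of -2.3 kcal/mol between the separate, relaxed molecules of the two sides, in electronic energy at ωB97M-V/def2-TZVP//B3LYP-D3(BJ)/def2-SVP in the gas phase.

That leaves the height of the climb across the functionals and basis sets. Keeping the structures of the saddle point and of the minima on both sides as B3LYP-D3(BJ)/def2-SVP gave them, the barrier in electronic energy above the separated molecules in the gas phase is 22.3 kcal/mol at B3LYP-D3(BJ)/def2-SVP, 21.4 kcal/mol at B3LYP-D3(BJ)/6-31G(d), 21.1 kcal/mol at M06-2X/6-31G(d), 27.0 kcal/mol at ωB97X-D/6-311+G(d,p) and 25.5 kcal/mol at ωB97M-V/def2-TZVP. The blind forecast of 20.0 kcal/mol for the barrier in electronic energy above the separated molecules at ωB97M-V/def2-TZVP//B3LYP-D3(BJ)/def2-SVP in the gas phase proved 5.5 kcal/mol too low.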